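Notes to self on one step: `C[C@@H:7]([CH:6]=O)[CH2:8][O:2]N>>C[CH:7]=[CH2:8].N[O:2][CH:6]=O`.

The forecaster pictured a four-center fragmentation, with the formyl group moving from C7 to O2 and propene leaving. Before going on with that, here is what the drawing gives me. C7 carries a methyl group, the formyl carbon C6 and the methylene carbon C8. C8 is joined to O2, and O2 carries the amino nitrogen. C6-O2 forms, C7-C6 and C8-O2 break, and C7-C8 rises to a double bond. The aldehyde oxygen stays attached to C6, and its bond stands nowhere among the changes. The reacting atoms are O2, C8, C7 and C6, so the ring of the transition state has four atoms.

Back to the forecaster's chain of thought. It reasoned that a four-center array of this kind would lack orbital symmetry support for a concerted thermal path. The forecaster argued that three bond changes running at once should make for a costly step. Some help was expected from the carbonyl on C6. The forecaster pictured C6 as an electrophilic migrating carbon, and it reasoned that the neighbouring amino nitrogen would make O2 more nucleophilic. The forecaster thought that the developing double bond between C7 and C8 would also lower the cost. It argued the same for the weak carbon-oxygen bond at C8. Even so, the barrier was expected to stay well above typical pericyclic values.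

For the geometry, the forecaster expected a ring roughly symmetric in its advancement. It reasoned that the forming C6-O2 bond should still be long. It expected the breaking C8-O2 bond to be stretched to a similar length, since both partial bonds would involve oxygen and the small ring would constrain the geometry. The forecaster concluded that the forming and breaking bonds would be about equally developed, and that the transition state would lie in the central region of the path.

Now the calculation, starting with the overall shape. The path has a single stage. Energies next: energies are given in electronic energy at ωB97M-V/def2-TZVP//B3LYP-D3(BJ)/def2-SVP in the gas phase, unless something else is named, and a barrier is counted from the minimum at the reactant end of the path. For this step the calculation gives a barrier of 63.0 kcal/mol in electronic energy above the minimum at the reactant end of the path at ωB97M-V/def2-TZVP//B3LYP-D3(BJ)/def2-SVP in the gas phase. The blind forecast of 64.0 kcal/mol for the barrier in electronic energy above the minimum at the reactant end of the path at ωB97M-V/def2-TZVP//B3LYP-D3(BJ)/def2-SVP in the gas phase came out 1.0 kcal/mol too high, which counts as a hit. Beside that climb I note a 0.1 kcal/mol reaction energy in electronic energy between the minima at the two ends of the path at ωB97M-V/def2-TZVP//B3LYP-D3(BJ)/def2-SVP in the gas phase.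

On to the geometry, starting with the new bond between C6 and O2. The optimised structures have C6-O2 measuring 1.34 Å at the product end of the path and C6-O2 measuring 1.63 Å at the transition state. The forecast of 1.90 Å for C6-O2 came out 0.27 Å too long. Then the link from O2 to C8, which the drawing shows breaking. Here the computed geometry has C8-O2 measuring 1.41 Å at the reactant end of the path and C8-O2 measuring 1.95 Å at the transition state. The forecast of 1.90 Å for C8-O2 came out 0.05 Å too short, which counts as a hit. C7-C6 is the other bond that breaks. For the record, it has C7-C6 measuring 1.51 Å at the reactant end of the path and C7-C6 measuring 1.89 Å at the transition state.

A note on terms: by bond order is meant the Wiberg bond order in the IAO basis, by charge the IAO charge, at B3LYP-D3(BJ)/def2-SVP. Across the ring of four reacting atoms the calculation has a bond order of 0.62 for C6-O2 at the transition state, a bond order of 0.51 for C7-C6 and a bond order of 0.37 for C8-O2. The remaining link of the ring comes with a bond order of 1.32 for C7-C8. Side by side, the bond order of C7-C6 at the transition state, 0.51, is larger than that of C8-O2, 0.37.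

Charges are worth a line, atom by atom. C6 carries 0.27 e on C6 at the reactant end of the path and 0.34 e on C6 at the transition state. O2 carries -0.31 e on O2 at the reactant end of the path and -0.32 e on O2 at the transition state. C7 carries -0.15 e on C7 at the reactant end of the path and -0.20 e on C7 at the transition state. C8 carries -0.04 e on C8 at the reactant end of the path and -0.08 e on C8 at the transition state.

Last question: how far have the bonds come? C6-O2 has made 55% of its change in bond order, and C7-C6 has made 48% of its change in bond order. C8-O2 has made 62% of its change in bond order. On average the three forming and breaking bonds stand at 55% of their change in bond order, with a synchronicity of 0.93 at the transition state. The blind forecast that the transition state would be central holds: this is a central transition state.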